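Which bonds have to be made and broken to get from one side to the other in `CN(C)C(=O)[CH2:1][C:2](=O)[N-:3][N+:4](C)(C)C>>CN(C)C(=O)[CH2:1][N:3]=[C:2]=O.C[N:4](C)C`?

C1-N3 has to form, and C1-C2 and N3-N4 have to break. The step drawn here, read from left to right, is a Curtius-type rearrangement of an N-acyl aminimide, the carbon group passing from the acyl carbon to nitrogen as the tertiary amine leaves.

The left side is one molecule that is neutral overall and holds two formal charges: N3 carries the negative charge and N4 the positive one. N3 has two partners, the acyl carbon C2 and N4. Besides N3, N4 carries three methyl groups. C2 carries a doubly bonded oxygen and is joined to C1. C1 is a methylene carbon with two hydrogens, and its fourth bond goes to the carbonyl carbon of a dimethylamide group.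

The right side is two neutral molecules. One is the isocyanate `CN(C)C(=O)[CH2:1][N:3]=[C:2]=O`, in which N3 stands between C1 and C2. C2-N3 rises to a double bond, and C2 has just two partners, N3 and its oxygen, each doubly bonded. The other molecule is trimethylamine `C[N:4](C)C`, with N4 bonded to its three methyl groups alone.

Electronic energies in the gas phase are used throughout; a reaction energy is the difference between the separate, relaxed molecules of the two sides; the two levels differ in how the energy is computed, not in the structures: the geometries are those of B3LYP-D3(BJ)/def2-SVP.

The reaction energy of this step is -16.3 kcal/mol at B3LYP-D3(BJ)/def2-SVP, -14.2 kcal/mol at ωB97M-V/def2-TZVP, a shift of +2.1 kcal/mol.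

For this class (33 counted steps), the same change of level shifts the reaction energy by +3.1 kcal/mol in the median, by +2.3 kcal/mol to +3.3 kcal/mol in eight of ten; this step is among those counted and lies under that span.

With a further step of this class in hand, its reaction energy at B3LYP-D3(BJ)/def2-SVP plus 3.1 kcal/mol stands for the one at ωB97M-V/def2-TZVP, with a margin of 0.8 kcal/mol, that span's farthest reach from its median; it is the shift's spread that the margin measures: how near either level comes to the true value is another matter.

For this step the rule yields -16.3 kcal/mol plus 3.1 kcal/mol, that is -13.2 kcal/mol; the calculation at ωB97M-V/def2-TZVP has -14.2 kcal/mol, 1.0 kcal/mol away, outside the margin; taken over unchanged, the value at B3LYP-D3(BJ)/def2-SVP would lie 2.1 kcal/mol from the one at ωB97M-V/def2-TZVP.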